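The structure `O=C(Nc1ccc(cc1)N1C[CH2:5][N:6]([C:3]([O:7][CH3:4])=[O:2])[CH2:1]C1)/C=C/c1ccccc1` starts at an unsubstituted phenyl ring, which bears a carbon-carbon double bond leading to an amide carbonyl. The amide nitrogen carries a hydrogen and a benzene ring, and the position across that ring holds a nitrogen of a piperazine. A neural network potential named OrbMol v2 provided energies and structures. The far nitrogen of the piperazine is N6, bonded to the ring carbons C1 and C5 and to the carbonyl carbon C3. C3 holds the carbonyl oxygen O2 and the ester oxygen O7, and O7 ends the chain at the methyl carbon C4. What happens here is a turn about the carbon-nitrogen bond of a carbamate. The turn swings O2, O7 and C4 as a unit about C3-N6, while the piperazine and everything behind it form the other half of the motion. The side of O2 is held by C1 in the form it leaves and by C5 in the form it reaches. C1 and C5 are alike in the drawing, so any gap between the ends comes from the shape of the rest.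

The drawing leaves several matters open. How far does the carbonyl turn at the top of the path, and where do the ring neighbours of N6 go? Does N6 keep its arrangement of bonds there? What happens to C3-N6 and to the other bonds at C3? How high is the barrier, and do the ends differ in energy?

A pair of torsions follows the carbonyl through its turn. In the form it leaves the torsion angle O2-C3-N6-C1 is about 0°, at the transition state -62°, in the form it reaches about 180°. At the saddle point the torsion O2-C3-N6-C5 comes to 63°; it is about 180° in the form it leaves and about 0° in the form it reaches. At the transition state C1 and C5 straddle the carbonyl plane and lean toward O2. The bonds at the carbonyl carbon come next. C3-N6 moves from 1.36 Å through 1.42 Å at the saddle point to 1.35 Å. In the form it leaves C3-O7 is 1.35 Å, at the transition state 1.33 Å, in the form it reaches 1.35 Å. C3-O2 keeps the value 1.21 Å from start to end. The shape at the nitrogen enters here as well. At the saddle point the total of the bond angles around N6 comes to about 335°; it is 360° in the form it leaves and 360° in the form it reaches. The tilt about O7-C3, counted from flat, keeps the value about 0° from start to end.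

Energies end the walk. The zero is the starting form, in gas-phase electronic energy, unless said otherwise. The turn passes over a 16.3 kcal/mol barrier in electronic energy. The barrier comes from one starting conformer. Thermal corrections give 16.4 kcal/mol as the free energy of activation at 298 K (low modes after Grimme). Only one of the two ways over the top was followed. End minus start is 0.7 kcal/mol in electronic energy, too little to call one the lower. In free energy at 298 K the end lies at 0.5 kcal/mol against the start. The potential imitates ωB97M-V/def2-TZVPD.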